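Start with the bonds, in `c1ccc([N-:7][N+:6]#[CH:1])cc1.CC[N:5]=[C:8]=[S:3]>>CC/[N:5]=[c:8]1\[n:7](-c2ccccc2)[n:6][cH:1][s:3]1`: C1-S3 and N7-C8 are the two that form, and none is drawn as breaking. As drawn, from left to right, this step is a 1,3-dipolar cycloaddition of a nitrile imine to an isothiocyanate.

Reading the drawing atom by atom: C1 carries the lone hydrogen and a triple bond to N6, which holds the positive charge. N7 holds the negative charge and carries the phenyl group. In the partner, C8 stands between N5, which bears the ethyl group, and S3, with a double bond to each. S3-C8 drops to a single bond in the ring, and C1-N6 drops to a double bond. N5 stays outside the ring, still drawn with a double bond to C8. The product is a five-membered ring of two carbons, two nitrogens and one sulfur.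

Open questions for later me. How high is the saddle point between these two ends? From which starting point is that height counted, with two molecules coming together? And how far does the number move when the same structures go to other levels?

Before any number: the setting, unless another is named: electronic energy, ωB97M-V/def2-TZVP//B3LYP-D3(BJ)/def2-SVP, the gas phase, with a barrier measured from the separated molecules. For this step the calculation arrives at a barrier that comes to 9.4 kcal/mol above the separated molecules, in electronic energy at ωB97M-V/def2-TZVP//B3LYP-D3(BJ)/def2-SVP in the gas phase.

The minimum at the reactant end of the path is the complex of the two partners, and it gives a second starting point. Counted from there, the same saddle point carries a barrier that comes to 18.6 kcal/mol above the complex of the two partners, in electronic energy at ωB97M-V/def2-TZVP//B3LYP-D3(BJ)/def2-SVP in the gas phase.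

How far apart do the two starting points lie at the level of the geometries? Counted from the complex of the two partners the barrier in electronic energy at B3LYP-D3(BJ)/def2-SVP in the gas phase is 11.1 kcal/mol higher than counted from the separated molecules. One caution: in a basis of this size each partner borrows the other's basis functions once the two are close, which lowers the complex and the transition state by a few kcal/mol against the separated molecules (basis-set superposition).

Now the level of theory, with the structures left alone. Keeping the structures of the saddle point and of the minima on both sides as B3LYP-D3(BJ)/def2-SVP gave them, the barrier in electronic energy above the separated molecules in the gas phase is 6.7 kcal/mol at B3LYP-D3(BJ)/def2-SVP, 9.6 kcal/mol at M06-2X/6-31G(d), 11.6 kcal/mol at M06-2X/def2-TZVP, 9.8 kcal/mol at ωB97X-D/def2-SVP and 9.4 kcal/mol at ωB97M-V/def2-TZVP.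

Each of three levels can also be set against the level that made the geometries. Taking the small triple-zeta-free case to begin with, from B3LYP-D3(BJ)/def2-SVP to M06-2X/6-31G(d)//B3LYP-D3(BJ)/def2-SVP the barrier, counted from the separated molecules, rises by 2.9 kcal/mol; both barriers are in electronic energy in the gas phase. Next, from B3LYP-D3(BJ)/def2-SVP to M06-2X/def2-TZVP//B3LYP-D3(BJ)/def2-SVP the barrier, counted from the separated molecules, rises by 4.9 kcal/mol; both barriers are in electronic energy in the gas phase. Then, from B3LYP-D3(BJ)/def2-SVP to ωB97X-D/def2-SVP//B3LYP-D3(BJ)/def2-SVP the barrier, counted from the separated molecules, rises by 3.1 kcal/mol; both barriers are in electronic energy in the gas phase.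

Where does the step lead, once the ring is closed? The path ends with a -43.0 kcal/mol reaction energy between the minima at the two ends of the path, in electronic energy at ωB97M-V/def2-TZVP//B3LYP-D3(BJ)/def2-SVP in the gas phase. The calculation also has a -33.7 kcal/mol reaction energy between the minima at the two ends of the path, in electronic energy at B3LYP-D3(BJ)/def2-SVP in the gas phase.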